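`C/[N+:6]([O-:3])=[CH:8]/c1cccs1.FC(F)(F)[C:4]#[C:2]C(F)(F)F`

Student: How do these two molecules join into one ring, and how high is the barrier on the way?

Tutor: Let us take it slowly, starting from the bonds. Two bonds have to be made, C8-C4 and O3-C2, and the labels on the atoms in the reaction as drawn show where they go: `C/[N+:6]([O-:3])=[CH:8]/c1cccs1.FC(F)(F)[C:4]#[C:2]C(F)(F)F>>C[N:6]1[O:3][C:2](C(F)(F)F)=[C:4](C(F)(F)F)[C@H:8]1c1cccs1`. As drawn, from left to right, this step is a 1,3-dipolar cycloaddition of a nitrone to an alkyne. Nothing comes apart in the drawing: no atom leaves either molecule. C8-N6 drops to a single bond, and C4-C2, a triple bond on the left, stands as a double bond on the right.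

Now read the structures. In the nitrone, N6 carries a methyl group, O3 is bonded to N6 alone, and C8 carries one hydrogen and a thiophene ring. O3 and C8 are the two ends of the chain O3, N6, C8. In the alkyne, each of C4 and C2 bears a trifluoromethyl group. Join O3 to C2 and C8 to C4, and a ring closes that holds O3, N6, C8, C4 and C2, so the two trifluoromethyl groups end up on its double bond and the thiophene ring on C8.

Two conventions hold for the numbers that come next. What follows is electronic energy at B3LYP-D3(BJ)/def2-SVP in the gas phase wherever nothing else is named, with each barrier counted from the complex of the two partners. Also, the charges are IAO charges and the bond orders are of Wiberg's kind, in the IAO basis.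

Take the pairs C8-C4 and O3-C2 at the reactant side of the stretch. At 2% of the stretch of the path in which the bonds change the electronic energy at B3LYP-D3(BJ)/def2-SVP in the gas phase is 5.3 kcal/mol above the complex of the two partners, with C8-C4 at 2.80 Å (bond order 0.05), O3-C2 at 2.40 Å (0.09).

With O3, N6, C8, C4 and C2 as the reacting atoms, where does the transition state lie? The transition state lies at 48% of the stretch of the path in which the bonds change.

How far have the bond changes come at that point? Judged by how far the bond changes have come at the transition state, 32% on average (under 40% early, over 60% late), the transition state is early; the per cent of the stretch says where it lies on the way, which is another measure. Along the path the bonds change in one stage.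

How high is the transition state on the way to C8-C4 and O3-C2? The calculation gives a 12.3 kcal/mol barrier in electronic energy above the complex of the two partners at B3LYP-D3(BJ)/def2-SVP in the gas phase. Beside it stands a 12.8 kcal/mol barrier in electronic energy above the complex of the two partners at ωB97M-V/def2-TZVP//B3LYP-D3(BJ)/def2-SVP in the gas phase.

Back to C8-C4 and O3-C2, one point on along the path. At 49% of the stretch of the path in which the bonds change the electronic energy at B3LYP-D3(BJ)/def2-SVP in the gas phase is 12.3 kcal/mol above the complex of the two partners, with C8-C4 at 2.26 Å (bond order 0.30), O3-C2 at 1.93 Å (0.42). At 49% of that stretch the path is not yet at its end: the energy there lies 49.7 kcal/mol above the minimum at the product end of the path. The step has a reaction energy of -37.4 kcal/mol in electronic energy between the minima at the two ends of the path at B3LYP-D3(BJ)/def2-SVP in the gas phase.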